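The bonds to make and break are all in `C[C:2]1=[C:7](c2ccoc2)[C@H:1]2CC[C@@H:6]1[C:9]2=[O:3]>>C[C:2]1=[CH:6]CC[CH:1]=[C:7]1c1ccoc1.[C-:9]#[O+:3]`. C1-C9 breaks and C6-C9 breaks. C1-C7 rises to a double bond, C2-C6 rises to a double bond, C7-C2 drops to a single bond, and C9-O3 ends as the triple bond of carbon monoxide. Nothing joins two atoms that were unjoined in the starting ketone. The list is all breaking and reshuffling: no partner comes in, and one molecule becomes two.

Start with the reactant, `C[C:2]1=[C:7](c2ccoc2)[C@H:1]2CC[C@@H:6]1[C:9]2=[O:3]`. It is a bridged bicyclic ketone. C1 and C6 are the bridgehead carbons, and each carries one hydrogen. Three bridges link them: two methylene carbons, the carbonyl carbon C9 alone, and the alkene carbons C7 and C2. C7 bears the furan ring and is bonded to C1. C2 bears the methyl group and is bonded to C6. Leave out C9 and a six-membered ring remains, made of C1, C7, C2, C6 and the two methylene carbons. The carbonyl group simply spans that ring, tied to it at C1 and C6.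

Now cut those two ties. C1 and C6 each give up a bond to C9, and each needs a new partner in the ring: C1 finds it in C7, and C6 finds it in C2. The ring comes out as `C[C:2]1=[CH:6]CC[CH:1]=[C:7]1c1ccoc1`, a cyclohexadiene. Its two double bonds, C1-C7 and C2-C6, share no atom, and C7 and C2 link them. The furan ring stays on C7, the methyl group stays on C2, and the methylene carbons are untouched. C1 and C6 are stereocentres as drawn, and in the diene neither one is. The carbonyl carbon and its oxygen leave as `[C-]#[O+]`.

Energies are electronic, at B3LYP-D3(BJ)/def2-SVP; the barrier is counted from the minimum at the reactant end of the path; each number in a solvent rests on single points at the gas-phase geometries and is set against the gas phase; 0.5 kcal/mol or less counts as about the same. For this loss of carbon monoxide the calculation gives a barrier of 36.7 kcal/mol in the gas phase. For acetonitrile, the conductor-like model raises the barrier by 1.9 kcal/mol; SMD raises it by 2.8 kcal/mol. For toluene, the conductor-like model raises the barrier by 1.0 kcal/mol; SMD raises it by 2.2 kcal/mol. Of the two solvents in the conductor-like model, acetonitrile gives the higher barrier, by 0.9 kcal/mol. Charges are IAO charges. The labelled atoms as drawn are the ring carbons C1, C2, C6 and C7, the carbonyl carbon C9 and its oxygen O3; at them C1-C9 breaks, C6-C9 breaks, C1-C7 rises to a double bond, C2-C6 rises to a double bond, C7-C2 drops to a single bond, and C9-O3 becomes the triple bond of carbon monoxide. The labelled atoms bear 0.42 e less charge, whatever its sign, at the transition state than at the reactant end of the path. In every 100 steps computed alike whose labelled atoms bear over 0.10 e less charge, signs aside, at the transition state, acetonitrile in the conductor-like model lowers the barrier in 31, raises it in 33 and leaves it about the same in 36: this step belongs to the 33 with the higher barrier; in SMD acetonitrile raises this step's barrier.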